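`[CH:3]#[N+:9][S-:2].CS[CH:1]=[CH2:4]`

What does putting a cyanomethyl group on C3 in place of the hydrogen do to this ring closure?

Read the drawing first: `[CH:3]#[N+:9][S-:2].CS[CH:1]=[CH2:4]>>CS[C@H:1]1[CH:3]=[N:9][S:2][CH2:4]1`. On the left, C3 carries a hydrogen and is bonded to N9, and N9 is bonded to S2. In the alkene, C1 carries the methylthio group and C4 is a bare methylene end. Two bonds form, C3-C1 and S2-C4. The product, `CS[C@H:1]1[CH:3]=[N:9][S:2][CH2:4]1`, is a five-membered ring. The other member, `N#CC[C:3]#[N+:9][S-:2]`, carries a cyanomethyl group on C3 where the hydrogen member has its hydrogen. The alkene partner stays the same. So the change sits right on an atom that gains a bond.

The forecaster reasoned that a cyano group one saturated carbon away from C3 would act only by induction. It thought that this pull would help the reaction slightly. The forecaster argued that the branch on C3 would come close to the methylthio group on C1. It expected the dipole to pay more in bending at a substituted carbon than at one with a bare hydrogen. The forecaster concluded that these penalties would outweigh the inductive help, and it expected the hydrogen member to have the lower barrier. It guessed a figure for the gap between the two barriers.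

Energies are given in electronic energy at ωB97M-V/def2-TZVP//B3LYP-D3(BJ)/def2-SVP in the gas phase, unless something else is named, and a barrier is counted from the separated molecules. The blind forecast that the hydrogen member would have the lower barrier does not hold: the barrier in electronic energy above the separated molecules at ωB97M-V/def2-TZVP//B3LYP-D3(BJ)/def2-SVP in the gas phase for the cyanomethyl member, 7.4 kcal/mol, is lower than that for the hydrogen member, 10.7 kcal/mol. As for the margin, the blind forecast of 1.5 kcal/mol for the gap by which the hydrogen member would lie below the other, both barriers taken in electronic energy above the separated molecules at ωB97M-V/def2-TZVP//B3LYP-D3(BJ)/def2-SVP in the gas phase, came out 4.8 kcal/mol too large. Across the pair, the barrier in electronic energy above the separated molecules at ωB97M-V/def2-TZVP//B3LYP-D3(BJ)/def2-SVP in the gas phase of the cyanomethyl member lies 3.3 kcal/mol below that of the hydrogen member.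

Now to the transition states, beginning with what the change on C3 touches. The bond to ask about next is C3-C1. C3-C1 at the transition state of the cyanomethyl member, 2.26 Å, is longer than that bond at the transition state of the hydrogen member, 2.19 Å. The other forming bond is S2-C4, at the opposite end of the chain through N9. S2-C4 at the transition state of the cyanomethyl member, 2.72 Å, is shorter than that bond at the transition state of the hydrogen member, 2.77 Å.

For what comes next, by bond order is meant the Wiberg bond order in the IAO basis, by charge the IAO charge, at B3LYP-D3(BJ)/def2-SVP. Within each member, C3-C1 and S2-C4 are about equally far along at the transition state of the hydrogen member, and at the transition state of the cyanomethyl member, S2-C4 and C3-C1 are about equally far along. Along the two paths, the transition state is early in both members.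

Now the charges on the atoms of the two new bonds, beginning with the carbon that carries the change. The charge on C3 at the transition state of the hydrogen member, -0.04 e, is more negative than that at the transition state of the cyanomethyl member, 0.11 e, and the charge on S2 at the transition state of the cyanomethyl member, 0.04 e, is more positive than that at the transition state of the hydrogen member, 0.01 e. At the alkene end, the two members are about the same in the charge on C1 and the charge on C4, all at the transition state.

Where the step ends, the reaction energy in electronic energy between the separate, relaxed molecules of the two sides at ωB97M-V/def2-TZVP//B3LYP-D3(BJ)/def2-SVP in the gas phase for the hydrogen member, -52.3 kcal/mol, is higher than that for the cyanomethyl member, -58.5 kcal/mol.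

How does the barrier go with the C3-C1 distance at the transition state?

In this pair the lower barrier in electronic energy above the separated molecules at ωB97M-V/def2-TZVP//B3LYP-D3(BJ)/def2-SVP in the gas phase goes with the longer C3-C1 distance at the transition state.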